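`c1csc([C:5]#[N+:9][O-:3])c1.CC[C:6](C)=[CH2:8]`

Take the ring of five atoms in which the bonds change: C5, N9 and O3 come from one partner, C6 and C8 from the other. Trust nothing until it is drawn. The reaction: `c1csc([C:5]#[N+:9][O-:3])c1.CC[C:6](C)=[CH2:8]>>CC[C@:6]1(C)[C:5](c2cccs2)=[N:9][O:3][CH2:8]1`. The step drawn here, read from left to right, is a 1,3-dipolar cycloaddition of a nitrile oxide to an alkene.

Now read the drawing with care. In the nitrile oxide, C5 carries the thiophene ring and is drawn with a triple bond to N9; N9 bears the formal positive charge, and O3, bonded to N9, bears the formal negative one. In the alkene, C6 carries a methyl and an ethyl group and is drawn with a double bond to the methylene end, C8. Two bonds form: C5-C6 and O3-C8. C6-C8 drops to a single bond, and C5-N9 stands double in the drawn product. Count the new ring to be sure: C5, N9, O3, C8, C6, and back to C5. Check the neighbours too: C6 ends up bonded to C5, C8, the methyl carbon and the ethyl carbon, O3 to N9 and C8, and the formal charges are gone.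

A drawing carries connections alone. Distances, bond orders and energies have to come from the calculation, and a sceptic asks what each of them stands on. The setting, unless another is named: electronic energy, B3LYP-D3(BJ)/def2-SVP, the gas phase, with a barrier measured from the complex of the two partners. The bond orders are of Wiberg's kind, in the IAO basis.

Take C5 and C6, then O3 and C8. How far apart do they stand near the start of the stretch in which the bonds change? At 2% of the stretch of the path in which the bonds change, the electronic energy at B3LYP-D3(BJ)/def2-SVP in the gas phase is 11.7 kcal/mol above the complex of the two partners, with C5-C6 at 2.62 Å (bond order 0.05), O3-C8 at 2.52 Å (0.06).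

Can the ring of five atoms be pinned to one place on the path? Where does the transition state lie? The transition state comes at 36% of the stretch of the path in which the bonds change. How far, by bond order, have C5-C6 and O3-C8 come at that point? The two forming bonds have made 29% of their change in bond order at the transition state, on average: by that measure (under 40% early, over 60% late) it is early; where it lies on the way, in per cent of the stretch, is another measure.

And what does it cost to reach it? The computed climb comes out as a barrier of 18.6 kcal/mol at B3LYP-D3(BJ)/def2-SVP in the gas phase, in electronic energy, above the complex of the two partners. Beside it stands a barrier of 21.3 kcal/mol at ωB97M-V/def2-TZVP//B3LYP-D3(BJ)/def2-SVP in the gas phase, in electronic energy, above the complex of the two partners. The path has a single stage.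

One more check on the same atoms: what has become of C5-C6 and O3-C8 beyond the saddle point? At 74% of the stretch of the path in which the bonds change, the electronic energy at B3LYP-D3(BJ)/def2-SVP in the gas phase is 0.1 kcal/mol above the complex of the two partners, with C5-C6 at 1.81 Å (bond order 0.77), O3-C8 at 1.85 Å (0.70). At 74% of that stretch the path is not yet at its end: the energy there lies 33.3 kcal/mol above the minimum at the product end of the path. The calculation finds a -33.2 kcal/mol reaction energy at B3LYP-D3(BJ)/def2-SVP in the gas phase, in electronic energy, between the minima at the two ends of the path. With the geometries unchanged, a better level, ωB97M-V/def2-TZVP, gives this step a reaction energy of -42.3 kcal/mol.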